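Let us start with what is drawn on the board. The diene is `F/[CH:3]=[CH:6]/[CH:9]=[CH2:2]`: four carbons in a row, C3, C6, C9, C2, with a fluorine atom on the terminus C3 and a plain methylene end at C2. The partner is `O=C1CCC[C:8](Cl)=[CH:4]1`, a six-membered ring holding a carbonyl group and the double bond between C4 and C8. C4 sits next to the carbonyl carbon and carries a hydrogen; C8 carries the chlorine atom.

Where is the fork? In the two meta paths C2-C4 forms and C3-C8 forms. In the two ortho paths C2-C8 forms and C3-C4 forms. Each pairing comes in an endo and an exo version, which gives us four paths, and in every one the reacting atoms make a ring of six atoms at the transition state. Written out for the endo meta path, the reaction is `F/[CH:3]=[CH:6]/[CH:9]=[CH2:2].O=C1CCC[C:8](Cl)=[CH:4]1>>O=C1CCC[C@@:8]2(Cl)[C@@H:3](F)[CH:6]=[CH:9][CH2:2][C@@H:4]12`.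

A forecaster who saw only the structures ranked the four. The forecaster reasoned that the carbonyl group would pull density through the double bond and leave C8 as the better acceptor end, helped by the chlorine atom. It reasoned that the fluorine atom would feed lone-pair density into the diene and make C2 the nucleophilic terminus. The ortho pairing should then be the well-matched one, and the meta pairing was expected to suffer from joining two substituted carbons. For endo against exo, the forecaster expected that overlap of the conjugated enone with C6 and C9 would help the endo arrangement in both pairings. The regiochemical gap was expected to exceed the endo-exo gap.

Before any energy goes on the board, our convention: barriers are counted from the separated molecules; unless something else is named they are given in electronic energy, in the gas phase, at ωB97M-V/def2-TZVP//B3LYP-D3(BJ)/def2-SVP. On the ranking of the four, the blind forecast that the barriers would rise in the order the endo ortho path, the exo ortho path, the endo meta path and the exo meta path does not hold: in rising order of the barrier in electronic energy above the separated molecules at ωB97M-V/def2-TZVP//B3LYP-D3(BJ)/def2-SVP in the gas phase: the endo meta path, 23.4 kcal/mol, and the exo meta path, 24.0 kcal/mol, about the same; the endo ortho path, 25.3 kcal/mol, and the exo ortho path, 25.7 kcal/mol, about the same.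

Now we look closer at the meta pair. Between these two, the barrier in electronic energy above the separated molecules at ωB97M-V/def2-TZVP//B3LYP-D3(BJ)/def2-SVP in the gas phase of the exo meta path and that of the endo meta path lie 0.6 kcal/mol apart, which counts as about the same. We write beside it that the endo meta path and the exo meta path lie too close to name a winner. Across all four paths the calculation gives a range of 2.3 kcal/mol between the lowest and the highest value of the barrier in electronic energy above the separated molecules at ωB97M-V/def2-TZVP//B3LYP-D3(BJ)/def2-SVP in the gas phase in the series.

What do the saddle points look like? One definition is needed here: bond orders are Wiberg bond orders in the IAO basis, at B3LYP-D3(BJ)/def2-SVP. In the optimised endo meta structure C2-C4 at the transition state of the endo meta path, 2.20 Å, is shorter than C3-C8, 2.27 Å, and C2-C4 and C3-C8 are about equally far along at the transition state of the endo meta path. For its exo sibling, C2-C4 at the transition state of the exo meta path, 2.26 Å, and C3-C8, 2.23 Å, are about the same, and C3-C8 and C2-C4 are about equally far along at the transition state of the exo meta path.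

We turn to the ortho pairing. There C2-C8 at the transition state of the endo ortho path, 2.14 Å, is shorter than C3-C4, 2.37 Å. In terms of bond order, C2-C8 stands at 44% of its change in bond order at the transition state of the endo ortho path, while C3-C4 stands at 29% of its change in bond order. The exo ortho geometry has 2.15 Å for C2-C8 and 2.38 Å for C3-C4 at the transition state of the exo ortho path. As for the position along the path, the transition state is early in all four paths.

That leaves the product side. We line the four up: in rising order of the reaction energy in electronic energy between the separate, relaxed molecules of the two sides at ωB97M-V/def2-TZVP//B3LYP-D3(BJ)/def2-SVP in the gas phase: the exo meta path, -43.5 kcal/mol, and the endo meta path, -43.3 kcal/mol, about the same; the exo ortho path, -39.4 kcal/mol; the endo ortho path, -36.9 kcal/mol. Does the reaction energy go along with the barrier here?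

Among the four paths, in every pair that differs in both, the lower barrier in electronic energy above the separated molecules at ωB97M-V/def2-TZVP//B3LYP-D3(BJ)/def2-SVP in the gas phase goes with the lower reaction energy between the separate, relaxed molecules of the two sides.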